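Start with what the drawing shows and nothing else: `[CH2:5]=[N+:4]=[N-:2].COC(OC)[CH:7]=[C:6](C)C>>COC(OC)[C@@H:7]1[CH2:5][N:4]=[N:2][C:6]1(C)C`. C6 carries two methyl groups, and C7 carries one hydrogen and the dimethoxymethyl group. In the second member, `[CH2:5]=[N+:4]=[N-:2].CC(C)C[CH:7]=[C:6](C)C>>CC(C)C[C@@H:7]1[CH2:5][N:4]=[N:2][C:6]1(C)C`, that same position holds an isobutyl group. The varied group therefore sits directly on C7, an atom that gains a bond. C5-C7 and N2-C6 form, C7-C6 and C5-N4 each drops to a single bond, and the drawn product holds a five-membered ring.

What should such a change do? The forecaster reasoned that the two methyl groups on C6 would be common ground and that only the group on C7 would separate the members. It expected the isobutyl group to push the alkene orbitals up and to leave C7 less willing to accept electron density from C5. It argued that the two oxygens of the dimethoxymethyl group would pull electron density away and that the antibonding orbitals of its carbon-oxygen bonds would lower the acceptor orbital. The forecaster judged that this electronic effect would decide the matter. The forecaster expected the dimethoxymethyl member to have the lower barrier and also guessed the size of the gap.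

Unless the sentence names something else, read every energy as electronic energy at ωB97M-V/def2-TZVP on geometries from B3LYP-D3(BJ)/def2-SVP in the gas phase and every barrier as measured from the separated molecules. Turning to the order of the two barriers, the blind forecast that the dimethoxymethyl member would have the lower barrier holds: the barrier in electronic energy above the separated molecules at ωB97M-V/def2-TZVP//B3LYP-D3(BJ)/def2-SVP in the gas phase for the dimethoxymethyl member, 17.7 kcal/mol, is lower than that for the isobutyl member, 19.9 kcal/mol. The blind forecast of 2.0 kcal/mol for the gap by which the dimethoxymethyl member would lie below the other, both barriers taken in electronic energy above the separated molecules at ωB97M-V/def2-TZVP//B3LYP-D3(BJ)/def2-SVP in the gas phase, came out 0.2 kcal/mol too small, which counts as a hit. In the calculation, the barrier in electronic energy above the separated molecules at ωB97M-V/def2-TZVP//B3LYP-D3(BJ)/def2-SVP in the gas phase of the isobutyl member lies 2.2 kcal/mol above that of the dimethoxymethyl member.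

Two barriers are two numbers, and they leave the transition states unseen. What has to be known about those structures? By bond order is meant the Wiberg bond order in the IAO basis, by charge the IAO charge, at B3LYP-D3(BJ)/def2-SVP. The atom to ask about is C7, which carries the changed group and receives the new bond from C5. There, as computed, the charge on C7 at the transition state of the dimethoxymethyl member, -0.18 e, is more negative than that at the transition state of the isobutyl member, -0.15 e. What about the other reacting atoms, and how far have the two forming bonds come? The two members are about the same in the mean share of their change in bond order that the two forming bonds have made, the charge on C5, the charge on N2, the charge on C6 and the synchronicity, all at the transition state. Where on the path does the saddle point stand? The transition state is early in both members.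

And where does the step end? At the close of the step, the reaction energy in electronic energy between the separate, relaxed molecules of the two sides at ωB97M-V/def2-TZVP//B3LYP-D3(BJ)/def2-SVP in the gas phase for the dimethoxymethyl member, -40.4 kcal/mol, is lower than that for the isobutyl member, -39.2 kcal/mol. One check remains: what do the barriers look like with the energies taken at the geometry's own level? The barrier in electronic energy above the separated molecules at B3LYP-D3(BJ)/def2-SVP in the gas phase for the isobutyl member, 16.4 kcal/mol, is higher than that for the dimethoxymethyl member, 13.8 kcal/mol.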